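In `[CH3:8][OH:5].Fc1ccccc1[N:1]=[CH2:6]>>[CH2:8]=[O:5].Fc1ccccc1[NH:1][CH3:6]`, the imine nitrogen N1 carries an aryl ring with fluorine on the ring carbon next to the one bonded to N1, and the imine carbon C6 carries two hydrogens. The step drawn here, read from left to right, is an uncatalysed transfer of two hydrogens from an alcohol to an imine. The alcohol `[CH3:8][OH:5]` is methanol: its carbon C8 bears three hydrogens, H8 among them, and its oxygen O5 bears H5. Two hydrogens leave this molecule, one from each of its heavy atoms. O5-H5 breaks and H5-N1 forms: H5 passes from O5 to N1. H8-C8 breaks and H8-C6 forms: H8 passes from C8 to C6. C8-O5 rises to a double bond, giving formaldehyde, `[CH2:8]=[O:5]`, in which C8 bears two hydrogens and O5 bears none. C6-N1 drops to a single bond, giving the secondary amine `[CH3:6][NH:1]c1ccccc1F`. In this amine, C6 is a methyl carbon, and N1 bears the aryl ring, C6 and the former H5. A barrier is counted from the separated molecules; a solvent model enters by single points alone, on the geometries optimised in the gas phase; one level serves throughout, B3LYP-D3(BJ)/def2-SVP, and the energies are electronic. For this step the calculation gives a barrier of 16.8 kcal/mol in the gas phase and of 18.6 kcal/mol in a conductor-like polarizable continuum model of acetonitrile; the shift with the change of medium is +1.8 kcal/mol. Taking the 167 counted steps of the class together, a median shift of +1.3 kcal/mol is found, and a span of +0.6 kcal/mol to +1.9 kcal/mol for eight of ten; this step is one of the counted; it lies within that span. If a further step of this class is in question, the class's rule gives that step's barrier in the conductor-like model of acetonitrile as the one in the gas phase plus 1.3 kcal/mol; the margin on that is 0.7 kcal/mol (so far does the span reach from its median); the margin tells how well the one medium's barrier can stand in for the other's, nothing on the continuum model's accuracy; at 0.7 kcal/mol the margin is over half of the median's 1.3 kcal/mol: the rule says which way the barrier shifts rather than how far. With this step's own numbers the rule reads 16.8 kcal/mol plus 1.3 kcal/mol, or 18.1 kcal/mol, and the calculation in the conductor-like model of acetonitrile has 18.6 kcal/mol, and that leaves 0.5 kcal/mol, inside the margin; the barrier in the gas phase, left as it is, lies 1.8 kcal/mol from the value computed in the conductor-like model of acetonitrile. B3LYP-D3(BJ)/def2-SVP puts this step's gas-phase barrier too low: on the same geometries ωB97M-V/def2-TZVP gives 28.1 kcal/mol.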